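What barrier and what reaction energy do the levels of theory at hand give for the step `[CH2:7]=[CH:5][CH:9]=[O:3].C/[CH:8]=[CH:4]/Sc1ccccc1>>C[C@@H:8]1[CH2:7][CH:5]=[CH:9][O:3][C@H:4]1Sc1ccccc1`?

Two new bonds are needed: C7-C8 forms between the methylene end of `[CH2:7]=[CH:5][CH:9]=[O:3]` and the methyl-bearing alkene carbon of `C/[CH:8]=[CH:4]/Sc1ccccc1`, and O3-C4 forms between the carbonyl oxygen and the sulfur-bearing alkene carbon. On the breaking side, no atoms part company as drawn; what is lost is double-bond character. C7-C5 drops to a single bond, C9-O3 drops to a single bond and C8-C4 drops to a single bond, while C5-C9 rises to a double bond. The product `C[C@@H:8]1[CH2:7][CH:5]=[CH:9][O:3][C@H:4]1Sc1ccccc1` is a six-membered ring holding O3, with the phenylthio group on C4 and the methyl group on C8.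

As drawn, from left to right, this step is a hetero-Diels-Alder reaction of a heterodiene with an alkene. The group on the alkene carbon without the donor sits under the heterodiene's two inner atoms, and the donor group on the alkene points away from them.

At the saddle point the reacting atoms form a ring of six atoms, and the shape there is endo, with methyl as the reference group. The saddle point and the minima on both sides were optimised at B3LYP-D3(BJ)/def2-SVP, and every other level here is a single point on those geometries.

Three questions are open. How high is the saddle point above the separated molecules at each level? What reaction energy does each level give? By how much does each barrier differ from the barrier at the geometry's own level?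

Start with the barriers. In what comes next, energies are given in electronic energy at B3LYP-D3(BJ)/def2-SVP in the gas phase and a barrier is counted from the separated molecules, unless something else is named. The optimised saddle point carries an 11.8 kcal/mol barrier above the separated molecules, in electronic energy at B3LYP-D3(BJ)/def2-SVP in the gas phase. The first single point yields a 16.8 kcal/mol barrier above the separated molecules, in electronic energy at M06-2X/6-31G(d)//B3LYP-D3(BJ)/def2-SVP in the gas phase. Keeping that functional and taking its other basis set, the calculation arrives at an 18.0 kcal/mol barrier above the separated molecules, in electronic energy at M06-2X/6-311+G(d,p)//B3LYP-D3(BJ)/def2-SVP in the gas phase. A third single point yields a 13.9 kcal/mol barrier above the separated molecules, in electronic energy at PBE0-D3(BJ)/def2-TZVP//B3LYP-D3(BJ)/def2-SVP in the gas phase. The fourth stands at a 20.6 kcal/mol barrier above the separated molecules, in electronic energy at ωB97M-V/def2-TZVP//B3LYP-D3(BJ)/def2-SVP in the gas phase.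

Now the reaction energies, taken in the same order of levels. The geometry's own level has a reaction energy that comes to -31.8 kcal/mol between the separate, relaxed molecules of the two sides, in electronic energy at B3LYP-D3(BJ)/def2-SVP in the gas phase. The first single point has a reaction energy that comes to -37.5 kcal/mol between the separate, relaxed molecules of the two sides, in electronic energy at M06-2X/6-31G(d)//B3LYP-D3(BJ)/def2-SVP in the gas phase. Its partner with the other basis set has a reaction energy that comes to -32.9 kcal/mol between the separate, relaxed molecules of the two sides, in electronic energy at M06-2X/6-311+G(d,p)//B3LYP-D3(BJ)/def2-SVP in the gas phase. The third single point brings a reaction energy that comes to -33.3 kcal/mol between the separate, relaxed molecules of the two sides, in electronic energy at PBE0-D3(BJ)/def2-TZVP//B3LYP-D3(BJ)/def2-SVP in the gas phase. The fourth brings a reaction energy that comes to -30.9 kcal/mol between the separate, relaxed molecules of the two sides, in electronic energy at ωB97M-V/def2-TZVP//B3LYP-D3(BJ)/def2-SVP in the gas phase.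

That leaves the third question, and the barriers again in the same order. Set against the geometry's own level, from B3LYP-D3(BJ)/def2-SVP to M06-2X/6-31G(d)//B3LYP-D3(BJ)/def2-SVP the barrier, counted from the separated molecules, rises by 5.0 kcal/mol; both barriers are in electronic energy in the gas phase. With the other basis set, from B3LYP-D3(BJ)/def2-SVP to M06-2X/6-311+G(d,p)//B3LYP-D3(BJ)/def2-SVP the barrier, counted from the separated molecules, rises by 6.2 kcal/mol; both barriers are in electronic energy in the gas phase. For the third single point, from B3LYP-D3(BJ)/def2-SVP to PBE0-D3(BJ)/def2-TZVP//B3LYP-D3(BJ)/def2-SVP the barrier, counted from the separated molecules, rises by 2.1 kcal/mol; both barriers are in electronic energy in the gas phase. For the fourth, from B3LYP-D3(BJ)/def2-SVP to ωB97M-V/def2-TZVP//B3LYP-D3(BJ)/def2-SVP the barrier, counted from the separated molecules, rises by 8.8 kcal/mol; both barriers are in electronic energy in the gas phase.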